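Let us write the step on the board and simply read it: `C/[N:1]=[C:4](\C)[O:6][c:5]1ccc(OC(F)(F)F)cc1>>C[N:1]([C:4](C)=[O:6])[c:5]1ccc(OC(F)(F)F)cc1`. On the left, N1 carries a methyl group and a double bond to C4. C4 carries a second methyl group and O6, and O6 is joined to C5 of a benzene ring. That ring has a trifluoromethoxy group para to C5. On the right, C5 sits on N1, so N1 now bears the methyl group, the ring and C4, and O6 stands on C4 as a carbonyl oxygen. We therefore see that C5-N1 forms and C5-O6 breaks. In the drawing, C4-N1 drops to a single bond and O6-C4 rises to a double bond. As drawn, from left to right, this step is a Chapman rearrangement.

Before any numbers, we take up the reasoning of a forecaster who saw only these structures. The forecaster pictured the lone pair on N1 attacking C5 in a four-membered cyclic arrangement. C5 would have to pass through something like an addition intermediate, with the ring sextet partly disrupted and negative charge spread into the ring. The forecaster thought the para group would give only mild stabilization and would leave the ring a poor acceptor. It reasoned, mistakenly, that conjugation would make the lone pair on N1 a weak nucleophile; in fact that lone pair lies in the plane of the imidate group, outside the π system. The forecaster concluded that the step should be demanding. The forecaster expected a transition state of central character, since the ring should pyramidalize at C5 ahead of the departure of O6. The forecaster expected N1 to bond appreciably to C5 before C5-O6 lengthened markedly. The path should then run in two stages: bond formation at C5 in the first, loss of O6 and recovery of the ring in the second.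

Now we turn to the calculation, where energies are given in electronic energy at B3LYP-D3(BJ)/def2-SVP in the gas phase, unless something else is named, and a barrier is counted from the minimum at the reactant end of the path. Also, by bond order is meant the Wiberg bond order in the IAO basis.

We keep our eyes on C5 and its two partners, N1 and O6. 26% into the stretch of the path in which the bonds change, the electronic energy at B3LYP-D3(BJ)/def2-SVP in the gas phase stands at 32.9 kcal/mol above the minimum at the reactant end of the path; C5-N1 is 1.98 Å long (bond order 0.25), C5-O6 is 1.53 Å long (0.81). Where does the transition state lie? The transition state lies at 43% of the stretch of the path in which the bonds change. The climb to it comes out as a barrier of 39.7 kcal/mol in electronic energy above the minimum at the reactant end of the path at B3LYP-D3(BJ)/def2-SVP in the gas phase, next to a barrier of 40.0 kcal/mol in electronic energy above the minimum at the reactant end of the path at ωB97M-V/def2-TZVP//B3LYP-D3(BJ)/def2-SVP in the gas phase. For that height, the blind forecast of 38.0 kcal/mol for the barrier in electronic energy above the minimum at the reactant end of the path at B3LYP-D3(BJ)/def2-SVP in the gas phase lies 1.7 kcal/mol under the calculated value and counts as a hit. The blind forecast that the transition state would be central holds: judged by how far the bond changes have come, the transition state is central.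

Do C5-N1 and C5-O6 change in step? C5-N1 reaches half of its change at 43% of the stretch of the path in which the bonds change; C5-O6 reaches half of its change at 49% of that stretch. On the sequence, the blind forecast that C5-N1 would change before C5-O6 along the path has the numbers leaning its way: they put C5-N1 ahead, though not by enough on every measure for a firm call. Concerning the shape of the profile, the forecast that the path would run in two stages does not hold: the path has a single stage.

On the descent we read C5-N1 and C5-O6 again. 96% into the stretch of the path in which the bonds change, the electronic energy at B3LYP-D3(BJ)/def2-SVP in the gas phase stands at 1.3 kcal/mol below the minimum at the reactant end of the path; C5-N1 is 1.47 Å long (bond order 0.96), C5-O6 is 2.28 Å long (0.03). At 96% of that stretch the path is not yet at its end: the energy there lies 17.6 kcal/mol above the minimum at the product end of the path. The calculation gives a reaction energy of -18.9 kcal/mol in electronic energy between the minima at the two ends of the path at B3LYP-D3(BJ)/def2-SVP in the gas phase.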